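`c1ccc([N-:2][N+:7]#[CH:8])cc1.FC(F)C[C:1]#[CH:3]`

Five atoms make up the ring in which the bonds change: N2, N7 and C8 on one molecule, C1 and C3 on the other. Drawn out, the reaction is `c1ccc([N-:2][N+:7]#[CH:8])cc1.FC(F)C[C:1]#[CH:3]>>FC(F)C[c:1]1[n:2](-c2ccccc2)[n:7][cH:8][cH:3]1`. The step drawn here, read from left to right, is a 1,3-dipolar cycloaddition of a nitrile imine to an alkyne. Partner A is `[CH:8]#[N+:7][N-:2]c1ccccc1`, which bears N2, N7 and C8, and partner B is `[CH:3]#[C:1]CC(F)F`, which bears C1 and C3.

Looking at the drawing, N2 carries the phenyl ring, C8 and C3 each carry one hydrogen, and C1 carries the chain with the two fluorines. C8-C3 and N2-C1 are the two bonds to make. Each joins an end of one molecule to an end of the other, and the five atoms then stand closed in a ring. That leaves several things to settle. How long are the new bonds at the saddle point? Does one of them start changing ahead of the other? Where between the starting molecules and the ring does the saddle point lie? What does the climb cost, and where does the step end?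

The optimised saddle point has lengths of 2.28 Å for C8-C3 and 2.55 Å for N2-C1 at the transition state. In the finished ring the same two bonds come to a C8-C3 distance of 1.42 Å at the product end of the path and an N2-C1 distance of 1.38 Å. Bond orders are Wiberg bond orders in the IAO basis and charges are IAO charges, at B3LYP-D3(BJ)/def2-SVP. On that scale, the bond order of C8-C3 at the transition state, 0.24, is larger than that of N2-C1, 0.15. The bonds that the partners bring along show an N7-N2 bond order of 1.43 at the transition state, a C8-N7 bond order of 2.14 and a C3-C1 bond order of 2.64. Measured against the whole path, the two forming bonds have made 15% of their change in bond order on average, and the saddle point is early. Along the path C8-C3 changes before N2-C1, and along the path the bonds change in one stage.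

Now the cost. What follows is electronic energy at ωB97X-D/def2-SVP on geometries from B3LYP-D3(BJ)/def2-SVP in the gas phase, with each barrier counted from the separated molecules, wherever nothing else is named. On that footing the step has a barrier that comes to 6.3 kcal/mol in electronic energy above the separated molecules at ωB97X-D/def2-SVP//B3LYP-D3(BJ)/def2-SVP in the gas phase. What does it take to bend each partner into shape, and what comes back from their contact? The 9.2 kcal/mol of electronic energy to distort partner A, the 4.9 kcal/mol of electronic energy to distort partner B and the electronic interaction energy of -10.6 kcal/mol between them add up to the barrier of 3.5 kcal/mol in electronic energy above the separated molecules at B3LYP-D3(BJ)/def2-SVP in the gas phase. Which pair of frontier orbitals lies closer? The gap from the HOMO of partner B to the LUMO of partner A at B3LYP-D3(BJ)/def2-SVP, 6.3 eV, is smaller than the gap from the HOMO of partner A to the LUMO of partner B at B3LYP-D3(BJ)/def2-SVP, 6.6 eV. The step closes with a reaction energy that comes to -117.9 kcal/mol in electronic energy between the separate, relaxed molecules of the two sides at ωB97X-D/def2-SVP//B3LYP-D3(BJ)/def2-SVP in the gas phase. This step's reaction energy is better taken from ωB97M-V/def2-TZVP, which on the same geometries gives -110.0 kcal/mol.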